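`[CH2:8]=[CH:5][CH:6]=[CH2:2].CC[C:7](C=O)=[CH2:4]`

When the diene meets the dienophile, what separates the exo path from the endo path, and which has the lower barrier?

Start with the ring in which the bonds change, which has six atoms: C8, C5, C6 and C2 from `[CH2:8]=[CH:5][CH:6]=[CH2:2]`, and C4 and C7 from `CC[C:7](C=O)=[CH2:4]`. Read the diene along its chain. C8 and C2 are its two methylene ends, and C5 and C6 are its two inner carbons. On the dienophile, C4 is a methylene end, and C7 carries the ethyl group and the formyl group. The whole change, as drawn, is `[CH2:8]=[CH:5][CH:6]=[CH2:2].CC[C:7](C=O)=[CH2:4]>>CC[C@:7]1(C=O)[CH2:2][CH:6]=[CH:5][CH2:8][CH2:4]1`.

Now go round the ring. Two bonds form: C8-C4 closes one side, and C2-C7 closes the other. C8-C5 drops to a single bond, C6-C2 drops to a single bond, and C4-C7 drops to a single bond. C5-C6 rises to a double bond. The product is `CC[C@:7]1(C=O)[CH2:2][CH:6]=[CH:5][CH2:8][CH2:4]1`, with the ethyl group and the formyl group both on C7.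

So where is the fork? The two paths share these bonds and the drawn product. They differ by name, exo and endo. On the endo path the formyl group points towards the diene's two inner carbons, and on the exo path it points away from them. Both transition states are s-cis: the carbonyl group on C7 has its oxygen on the same side of its bond to C7 as the double bond C4-C7.

That leaves some questions open. At each transition state, how long are the two new bonds? Which of them has come further? Where on the path does each transition state stand? And how high is each barrier?

One note on terms belongs here: charges are IAO charges and bond orders are Wiberg bond orders in the IAO basis, at B3LYP-D3(BJ)/def2-SVP.

Take the exo transition state and put a ruler on the two new bonds in the ring: C2-C7 at the exo transition state, 2.59 Å, is longer than C8-C4, 2.06 Å. As for their progress, at the exo transition state, C2-C7 is less advanced than C8-C4.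

Now ask the same things of the endo transition state. There, C8-C4 at the endo transition state, 2.05 Å, is shorter than C2-C7, 2.61 Å. On progress, at the endo transition state, C8-C4 is further along than C2-C7.

Next comes the place of these structures between the starting molecules and the product. The transition state is early in both paths.

With the geometry in hand, we can turn to heights, and one convention covers them: the setting, unless another is named: electronic energy, ωB97M-V/def2-TZVP//B3LYP-D3(BJ)/def2-SVP, the gas phase, with a barrier measured from the separated molecules. For the two barriers, the calculation has a direct answer: the barrier in electronic energy above the separated molecules at ωB97M-V/def2-TZVP//B3LYP-D3(BJ)/def2-SVP in the gas phase on the exo path, 19.9 kcal/mol, and that on the endo path, 19.2 kcal/mol, are about the same.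

Can the two be told apart? Look at the gap between them. The barrier in electronic energy above the separated molecules at ωB97M-V/def2-TZVP//B3LYP-D3(BJ)/def2-SVP in the gas phase of the endo path and that of the exo path lie 0.7 kcal/mol apart, which counts as about the same.

That brings us back to the second half of your question. The endo path and the exo path lie too close to name a winner.

Both paths end in the same drawn product, and for the overall change, the reaction energy in electronic energy between the separate, relaxed molecules of the two sides at ωB97M-V/def2-TZVP//B3LYP-D3(BJ)/def2-SVP in the gas phase on the exo path, -42.8 kcal/mol, and that on the endo path, -42.8 kcal/mol, are about the same.

Now lay the two transition states side by side, atom by atom, around the ring. The two paths are about the same in the C8-C4 distance, the C2-C7 distance, the charge on C8, the charge on C2, the charge on C4 and the charge on C7, all at the transition state.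

One more pair of barriers remains to be read, from the method that produced the geometries: the barrier in electronic energy above the separated molecules at B3LYP-D3(BJ)/def2-SVP in the gas phase on the exo path, 12.8 kcal/mol, and that on the endo path, 12.2 kcal/mol, are about the same.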